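`COC(=O)C[N-:9]/[N+:2](C)=[N:6]/C.[CH:7]#[CH:3]`

Two bonds have to be made: N6-C7 and N9-C3. No bond is drawn as breaking. I write the step down so that I can read it. The step as drawn is `COC(=O)C[N-:9]/[N+:2](C)=[N:6]/C.[CH:7]#[CH:3]>>COC(=O)C[N:9]1[N:2](C)[N:6](C)[CH:7]=[CH:3]1`. As drawn, from left to right, this step is a 1,3-dipolar cycloaddition of an azimine to an alkyne.

I take the left side atom by atom. N9 carries the negative charge. It also carries a methylene group, and that methylene leads on to the ester group. N2 carries the positive charge and a methyl group. N6 is double-bonded to N2 and carries a methyl group too. So the chain runs N9, N2, N6, and its two ends are N9 and N6. The alkyne has two carbons, C7 and C3, each with one hydrogen, joined by a triple bond.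

Now the right side. C7 is bonded to N6. C3 is bonded to N9. That closes a ring of five atoms: N9, N2, N6, C7, C3. N6-N2 drops to a single bond. C7-C3 drops to a double bond. N2-N9 is drawn single on both sides. Each of the three ring nitrogens holds one substituent, and C7 and C3 keep one hydrogen each. The formal charges on N9 and N2 are gone.

Two things are open, and I take each one where the path reaches it. For that I fix my terms. What follows is electronic energy at B3LYP-D3(BJ)/def2-SVP in the gas phase wherever nothing else is named, with each barrier counted from the complex of the two partners. Bond orders are Wiberg bond orders in the IAO basis.

I watch the gaps at N6-C7 and N9-C3. In the calculation, at 2% of the stretch of the path in which the bonds change the electronic energy at B3LYP-D3(BJ)/def2-SVP in the gas phase is 8.1 kcal/mol above the complex of the two partners, with N6-C7 at 2.60 Å (bond order 0.07), N9-C3 at 2.55 Å (0.07).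

Where does the transition state lie? The transition state lies at 42% of the stretch of the path in which the bonds change. How high is it? The computed climb comes out as a barrier of 14.6 kcal/mol in electronic energy above the complex of the two partners at B3LYP-D3(BJ)/def2-SVP in the gas phase. Beside it stands a barrier of 17.1 kcal/mol in electronic energy above the complex of the two partners at ωB97M-V/def2-TZVP//B3LYP-D3(BJ)/def2-SVP in the gas phase.

How far have the bond changes come at that saddle point? Judged by how far the bond changes have come at the transition state, 30% on average (under 40% early, over 60% late), the transition state is early; the per cent of the stretch says where it lies on the way, which is another measure.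

Do N6-C7 and N9-C3 change together or one after the other? Along the path N9-C3 and N6-C7 change together. Along the path the bonds change in one stage.

I go on to the far edge of the stretch and look at C7 and C3 again, with N6 and N9 beside them. On the computed path, at 100% of the stretch of the path in which the bonds change the electronic energy at B3LYP-D3(BJ)/def2-SVP in the gas phase is 36.6 kcal/mol below the complex of the two partners, with N6-C7 at 1.49 Å (bond order 1.03), N9-C3 at 1.53 Å (0.99). At 100% of that stretch the path is not yet at its end: the energy there lies 10.5 kcal/mol above the minimum at the product end of the path. The calculation gives a -47.1 kcal/mol reaction energy in electronic energy between the minima at the two ends of the path at B3LYP-D3(BJ)/def2-SVP in the gas phase.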